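I start with the drawing: `C[N:8]1[C:4](=O)[CH2:2][C@:5]1(C)C#N>>C[N:8]=[C:4]=O.C[C:5](C#N)=[CH2:2]`. The reactant is a four-membered ring. N8 carries a methyl group. C4 is the carbonyl carbon, and it sits between N8 and C2. C2 is a methylene with two hydrogens. C5 carries a methyl group and a cyano group, and it closes the ring back to N8.

Which bonds have to change? C2-C4 breaks. C5-N8 breaks. C2-C5 rises to a double bond, and N8-C4 rises to a double bond. So the ring opens at two opposite edges and leaves two separate molecules. The step drawn here, read from left to right, is a [2+2] cycloreversion of a beta-lactam to an alkene and an isocyanate.

That gives me three questions. Do the two breaking bonds go in step, or does one run ahead? Where does the charge go as the ring opens? How high is the pass, and where does the step end?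

I take the geometry next. My baseline in the reactant is a C2-C4 distance of 1.54 Å at the reactant end of the path and a C5-N8 distance of 1.47 Å. The optimised saddle point has lengths of 1.87 Å for C2-C4 and 2.31 Å for C5-N8 at the transition state. Now I want to know how much bonding remains in each.

By bond order is meant the Wiberg bond order in the IAO basis, by charge the IAO charge, at B3LYP-D3(BJ)/def2-SVP. The bond order of C2-C4 at the transition state, 0.47, is larger than that of C5-N8, 0.15. Which of the two has travelled further? C2-C4 stands at 49% of its change in bond order at the transition state, while C5-N8 stands at 84% of its change in bond order. I settle the sequence now. Along the path C5-N8 changes before C2-C4.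

What about the two ring bonds that end up double? The same structure holds a C2-C5 bond order of 1.34 at the transition state and an N8-C4 bond order of 1.57.

Does the path stop at an intermediate on the way? The path runs in one stage. The calculation assigns it a synchronicity of 0.74 at the transition state. Where does the saddle point stand between the two ends? This is a late transition state.

Now the charge. I watch N8, the atom that gives up its bond to C5. N8 has -0.19 e on N8 at the reactant end of the path and -0.43 e on N8 at the transition state. Its old partner has 0.12 e on C5 at the reactant end of the path and 0.16 e on C5 at the transition state.

That leaves the energy, and I need the terms for it. Here, what follows is free energy (low modes after Grimme, 1 atm) at ωB97M-V/def2-TZVP on geometries from B3LYP-D3(BJ)/def2-SVP in the gas phase, with each barrier counted from the reactant at its lowest located minimum, wherever nothing else is named. The ring opening has to pass a barrier that comes to 55.2 kcal/mol in free energy (low modes after Grimme, 1 atm) above the reactant at its lowest located minimum at ωB97M-V/def2-TZVP//B3LYP-D3(BJ)/def2-SVP in the gas phase. Where does the step end? The calculation closes it with a reaction energy that comes to -0.2 kcal/mol in free energy (low modes after Grimme, 1 atm) between the separate, relaxed molecules of the two sides at ωB97M-V/def2-TZVP//B3LYP-D3(BJ)/def2-SVP in the gas phase.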